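`C/[CH:10]=[CH:4]/C(F)(F)F.C[C:7](=[O:1])[O:3][OH:8]>>C[C@@H:10]1[C@@H:4](C(F)(F)F)[O:8]1.C[C:7]([OH:1])=[O:3]`

`C/[CH:10]=[CH:4]/C.C[C:7](=[O:1])[O:3][OH:8]>>C[C@@H:10]1[C@@H:4](C)[O:8]1.C[C:7]([OH:1])=[O:3]`

Taken from left to right as drawn, the one reaction is an epoxidation of an alkene by a peracid (the Prilezhaev reaction) and so is the other.

The trifluoromethyl member and the methyl member share one peracid on the left-hand side: C7 has a double bond to O1 and a single bond to O3, and O3 is joined to O8, which carries H8. Its partner in each member is an alkene with the double bond C10-C4, and C10 bears a methyl group. The right-hand side of each member holds an epoxide and a carboxylic acid. The epoxide is a three-membered ring. O8 is its ring oxygen, bonded to C10 and to C4, so C10-O8 and C4-O8 are new bonds, and C10-C4 drops to a single bond. The former H8 stands on O1 in the carboxylic acid: H8-O1 is a new bond, while O8-H8 and O8-O3 are lost. In the same molecule, O3-C7 rises to a double bond and C7-O1 drops to a single bond. The one group changed is the group on C4: a trifluoromethyl group in the trifluoromethyl member, a methyl group in the methyl member. On the left-hand side it sits directly on the alkene carbon C4, on the right-hand side directly on the same atom as a ring carbon, and on each side C4 is an atom whose bonds change.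

Two reaction energies within 1.0 kcal/mol of each other are too close to call; otherwise the more negative one is named as the lower; one definition serves both members: right-hand side less left-hand side, taken between the separate, relaxed molecules of the two sides; the structures of reactants and products were optimised once, in the gas phase, and both media use them; the level B3LYP-D3(BJ)/def2-SVP and electronic energy are common to the four reaction energies. In the gas phase the reaction energy of the trifluoromethyl member is -47.7 kcal/mol and that of the methyl member -50.1 kcal/mol; the methyl member's reaction energy is the lower of the two, by 2.4 kcal/mol. In a conductor-like polarizable continuum model of toluene, -48.8 kcal/mol is computed as the reaction energy of the trifluoromethyl member, -51.7 kcal/mol as that of the methyl member; the methyl member's reaction energy is the lower of the two, by 2.9 kcal/mol. Run the methyl member's reaction forwards and the trifluoromethyl member's backwards, on paper: the energy of that exchange is the methyl member's reaction energy less the trifluoromethyl member's. On going from the gas phase to the conductor-like model of toluene the reaction energy of the trifluoromethyl member shifts by -1.1 kcal/mol, the one of the methyl member by -1.6 kcal/mol; the difference was -2.4 kcal/mol and becomes -2.9 kcal/mol: a change of 0.5 kcal/mol. Within the class (570 counted pairs from 412 reactions), the median shift of a reaction energy is 1.5 kcal/mol in size, the median change of a difference 0.2 kcal/mol; eight in ten differences change by 0.5 kcal/mol or less; 314 pairs can be ranked in the gas phase, and in the conductor-like model of toluene the ranking is unchanged in 302, reversed in none and lost, as too close, in 12; this pair is part of that count. For a pair of the class that was not counted, carry the difference in the gas phase over unchanged; eight times out of ten the difference in the conductor-like model of toluene lies within 0.5 kcal/mol of that; in 302 of the 314 ranked pairs the lower member stays the same; the 0.2 kcal/mol of a difference compares with 1.5 kcal/mol for a reaction energy on its own: at least double; the 0.5 kcal/mol reflects how the differences scatter, not how accurate the continuum model is. For this pair the rule is off by 0.5 kcal/mol, a miss within the 0.5 kcal/mol that covers eight pairs in ten; and the methyl member keeps the lower reaction energy from the gas phase to the conductor-like model of toluene.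

How often such an estimate holds was counted on some computed cases of the class; for further cases it may hold less often.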